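`CC(C)(C)/[CH:2]=[CH:4]/[CH2:5][O:9][C:6](C)=[CH2:1]`

Notes to self on what "the barrier" means for this rearrangement. The bonds that matter: C1-C2 forms and O9-C5 breaks. Around them, C6-O9 rises to a double bond, C5-C4 rises to a double bond, C1-C6 drops to a single bond, and C4-C2 drops to a single bond. The reactant is `CC(C)(C)/[CH:2]=[CH:4]/[CH2:5][O:9][C:6](C)=[CH2:1]` and the product is `CC(C)(C)[C@H:2]([CH2:1][C:6](C)=[O:9])[CH:4]=[CH2:5]`. C1 is the methylene end of the enol ether, C2 carries the tert-butyl group, and O9 links C6 to C5. At the transition state the reacting atoms form a ring of six atoms, and its shape is boat.

One saddle point, then, but how high is it, and which number do I quote when somebody asks? How does the value move as I go from one kind of energy to the next?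

Convention to fix for these notes: the level is ωB97M-V/def2-TZVP//B3LYP-D3(BJ)/def2-SVP in the gas phase and the energies are given in electronic energy, unless something else is named; a barrier is counted from the reactant at its lowest located minimum.

Starting point is the bare value, where the calculation finds a barrier of 35.9 kcal/mol in electronic energy above the reactant at its lowest located minimum at ωB97M-V/def2-TZVP//B3LYP-D3(BJ)/def2-SVP in the gas phase.

Next, the vibrational ground level: going from electronic energy to electronic energy with zero-point energy at B3LYP-D3(BJ)/def2-SVP in the gas phase lowers the barrier, counted from the reactant at its lowest located minimum, by 1.5 kcal/mol. The saddle point then stands at a barrier of 34.4 kcal/mol in electronic energy with zero-point energy above the reactant at its lowest located minimum at ωB97M-V/def2-TZVP//B3LYP-D3(BJ)/def2-SVP in the gas phase.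

Thermal terms come next, and going from electronic energy to enthalpy at B3LYP-D3(BJ)/def2-SVP in the gas phase lowers the barrier, counted from the reactant at its lowest located minimum, by 1.9 kcal/mol. Computed this way, the step has a barrier of 34.0 kcal/mol in enthalpy above the reactant at its lowest located minimum at ωB97M-V/def2-TZVP//B3LYP-D3(BJ)/def2-SVP in the gas phase.

What does the treatment of the low modes do to the free energy? With them handled after Grimme, going from electronic energy to free energy (low modes after Grimme, 1 atm) at B3LYP-D3(BJ)/def2-SVP in the gas phase moves the barrier, counted from the reactant at its lowest located minimum, by 0.7 kcal/mol, which counts as about the same. That version of the step shows a barrier of 35.2 kcal/mol in free energy (low modes after Grimme, 1 atm) above the reactant at its lowest located minimum at ωB97M-V/def2-TZVP//B3LYP-D3(BJ)/def2-SVP in the gas phase.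

Then the standard state. For a dissolved species the standard state of a free energy is a fixed reference concentration of one mole per litre, in place of the reference pressure used for a gas. Does the change of reference touch a step with a single reactant and a single product? On the concentration reference I get a barrier of 35.8 kcal/mol in free energy (harmonic, 1 M) above the reactant at its lowest located minimum at ωB97M-V/def2-TZVP//B3LYP-D3(BJ)/def2-SVP in the gas phase.

Finally the plain harmonic value on the pressure reference, the one to write down beside the bare value: going from electronic energy to free energy (harmonic, 1 atm) at B3LYP-D3(BJ)/def2-SVP in the gas phase moves the barrier, counted from the reactant at its lowest located minimum, by 0.1 kcal/mol, which counts as about the same, and the step has a barrier of 35.8 kcal/mol in free energy (harmonic, 1 atm) above the reactant at its lowest located minimum at ωB97M-V/def2-TZVP//B3LYP-D3(BJ)/def2-SVP in the gas phase.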